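A ring of six reacting atoms forms at the transition state when `CO/[CH:2]=[CH:6]\[CH:3]=[CH2:7]` meets `C[C:1]#[C:8]C#N`. Four of these atoms belong to the first molecule, the chain C2, C6, C3 and C7: C2 bears the methoxy group, C7 is the methylene end, and double bonds join C2 to C6 and C3 to C7. The remaining two belong to the second molecule: C1 and C8 are joined by a triple bond, with a methyl group on C1 and the cyano group on C8. Both ends of the chain, C2 and C7, need a new partner, and either carbon of the triple bond can take either end. That leaves two ways of pairing the atoms.

On the meta path, `CO/[CH:2]=[CH:6]\[CH:3]=[CH2:7].C[C:1]#[C:8]C#N>>CO[C@H:2]1[CH:6]=[CH:3][CH2:7][C:8](C#N)=[C:1]1C`, C7-C8 forms and C2-C1 forms. Its product is `CO[C@H]1C=CCC(C#N)=C1C`: the carbon with the methyl group stands next to the carbon with the methoxy group, and the carbon with the cyano group stands next to the methylene group. On the ortho path, `CO/[CH:2]=[CH:6]\[CH:3]=[CH2:7].C[C:1]#[C:8]C#N>>CO[C@H:2]1[CH:6]=[CH:3][CH2:7][C:1](C)=[C:8]1C#N`, C7-C1 forms and C2-C8 forms. Its product is `CO[C@H:2]1[CH:6]=[CH:3][CH2:7][C:1](C)=[C:8]1C#N`: here the carbon with the cyano group stands next to the carbon with the methoxy group, and the carbon with the methyl group stands next to the methylene group. Both products hold a six-membered carbon ring. Inside that ring the drawn changes are alike on the two paths: C3-C6 rises to a double bond, C7-C3 and C6-C2 drop to a single bond, and the triple bond between C1 and C8 ends up as a double bond. The fork lies in the pairing alone.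

Four questions stand open. How far has each new bond come at each transition state? Do the two new bonds of a path keep an even pace? How high is each barrier? What sets the two transition states apart?

Bond orders are Wiberg bond orders in the IAO basis, at B3LYP-D3(BJ)/def2-SVP. On the meta path, C7-C8 has made 27% of its change in bond order at the meta transition state, while C2-C1 has made 32% of its change in bond order. The ortho path pairs the atoms the other way round, and here C7-C1 has made 40% of its change in bond order at the ortho transition state, while C2-C8 has made 19% of its change in bond order. Which new bond has come further on this path? At the ortho transition state, C7-C1 is further along than C2-C8.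

With the new bonds of both paths in view, the energies come next. Both paths start from the same two molecules. The level is ωB97M-V/def2-TZVP//B3LYP-D3(BJ)/def2-SVP in the gas phase, the energies are given in electronic energy and a barrier is counted from the separated molecules, unless something else is named. In the calculation, from the ortho path to the meta path the barrier in electronic energy above the separated molecules at ωB97M-V/def2-TZVP//B3LYP-D3(BJ)/def2-SVP in the gas phase goes up by 2.4 kcal/mol, from 22.9 kcal/mol to 25.3 kcal/mol. The ortho path is favoured over the meta path, of the paths computed.

What sets the two transition states apart? The products are the place to start, and the reaction energy in electronic energy between the separate, relaxed molecules of the two sides at ωB97M-V/def2-TZVP//B3LYP-D3(BJ)/def2-SVP in the gas phase on the ortho path, -59.8 kcal/mol, and that on the meta path, -59.6 kcal/mol, are about the same. Where do the transition states lie along their paths? The transition state is early in both paths. How far have the new bonds come on average? The mean share of their change in bond order that the two forming bonds have made at the ortho transition state, 30%, and that at the meta transition state, 30%, are about the same. And how even is the pace of the two bonds on each path? The synchronicity at the meta transition state, 0.91, is larger than that at the ortho transition state, 0.65. One last question concerns the two barriers at the method used for the geometries. The barrier in electronic energy above the separated molecules at B3LYP-D3(BJ)/def2-SVP in the gas phase on the meta path, 20.1 kcal/mol, is higher than that on the ortho path, 16.6 kcal/mol.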